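`C[C:4]12C[CH:9]([C:8](N)=[O:7])[CH:2]1[O:5]2`

A: Three bonds are at stake as drawn. C4-O7 forms, C4-O5 breaks and C2-C9 breaks. The reactant is `C[C:4]12C[CH:9]([C:8](N)=[O:7])[CH:2]1[O:5]2`, the product `C[C:4]1([CH:2]=[O:5])C[CH:9]=[C:8](N)[O:7]1`.

B: Let me read the connections. C4 carries a methyl group and is bonded to O5 and to C2, and O5 is bonded to C2 as well, so these three atoms make a three-membered ring. C9 is bonded to C2 and carries the amide carbon C8, whose carbonyl oxygen is O7.

A: Yes. In the product O7 sits on C4 and closes a five-membered ring with C8, C9 and the unlabelled methylene carbon. C2 remains attached to C4 as an aldehyde carbon with O5.

B: Then the other three changes go along. C2-O5 rises to a double bond, C9-C8 rises to a double bond, and C8-O7 drops to a single bond. Counting C4, O7, C8, C9, C2 and O5, the reacting atoms form a ring of six.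

A: That leaves the questions. Do the three bonds change in a single passage or in separate ones? Which of them moves first? Where does the transition state lie, and how high?

B: Conventions before numbers, please.

A: Here, by bond order is meant the Wiberg bond order in the IAO basis, by charge the IAO charge. For the energies, barriers are counted from the minimum at the reactant end of the path; unless something else is named they are given in electronic energy, in the gas phase, at B3LYP-D3(BJ)/def2-SVP.

B: Start near the reactant end, then, and look at the ether oxygen O5 on C4 and at how close O7 stands.

A: The calculation gives a point there: at 24% of the stretch of the path in which the bonds change the electronic energy at B3LYP-D3(BJ)/def2-SVP in the gas phase is 35.8 kcal/mol above the minimum at the reactant end of the path, with C4-O7 at 2.32 Å (bond order 0.10), C4-O5 at 1.94 Å (0.59), C2-C9 at 1.66 Å (0.84).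

B: What about the sequence of the two bonds at C4?

A: According to the calculation, along the path C4-O7 lags behind C4-O5. For the carbon-carbon bond it finds that along the path C2-C9 lags behind C4-O5.

B: Is there any stop on the way?

A: The calculation finds that the path runs in one stage.

B: Where is the top?

A: In the calculation the transition state comes at 40% of the stretch of the path in which the bonds change. The calculation gives a barrier of 41.3 kcal/mol in electronic energy above the minimum at the reactant end of the path at B3LYP-D3(BJ)/def2-SVP in the gas phase. A single-point energy on the same geometries gives a barrier of 45.3 kcal/mol in electronic energy above the minimum at the reactant end of the path at ωB97M-V/def2-TZVP//B3LYP-D3(BJ)/def2-SVP in the gas phase.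

B: Now the product end. What to look at there is the new ring bond from O7 to C4, and the separation of C2 from C9 and of O5 from C4.

A: For that region the calculation finds that at 96% of the stretch of the path in which the bonds change the electronic energy at B3LYP-D3(BJ)/def2-SVP in the gas phase is 3.3 kcal/mol above the minimum at the reactant end of the path, with C4-O7 at 1.50 Å (bond order 0.87), C4-O5 at 2.42 Å (0.07), C2-C9 at 2.37 Å (0.13).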